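`C[N+:1](C)([C@@H:3](c1ccccc1F)[CH:7]=[CH2:8])[O-:9]`

The two bonds at stake, C8-O9 and C3-N1, are read off the drawn reaction `C[N+:1](C)([C@@H:3](c1ccccc1F)[CH:7]=[CH2:8])[O-:9]>>C[N:1](C)[O:9][CH2:8]/[CH:7]=[CH:3]/c1ccccc1F`. As drawn, from left to right, this step is a [2,3]-Meisenheimer rearrangement of an allylic amine oxide. The reactant is an amine oxide: N1 carries a formal positive charge and is bonded to two methyl groups, to the formally negative oxygen O9 and to the carbon C3. C3 is a stereocentre bearing one hydrogen, a fluorinated aryl group with its fluorine ortho to C3, and a vinyl group made up of C7 and the terminal methylene carbon C8. The atoms O9, N1, C3, C7 and C8 make an open chain with O9 and C8 at its two ends. Between these ends, C8-O9 forms and C3-N1 breaks in the same step. C7-C3 rises to a double bond, and C8-C7 drops to a single bond. The product is a hydroxylamine derivative with no formal charges, in which O9 links N1 to C8. In it C3 is an alkene carbon, and the double bond is drawn trans, with C8 and the aryl group on opposite sides. The structures are the gas-phase ones throughout, and a solvent model is laid on them in single-point calculations; every barrier is taken from the reactant at its lowest located minimum; barriers are told in electronic energy, at B3LYP-D3(BJ)/def2-SVP. The barrier of this step is 8.2 kcal/mol in a conductor-like polarizable continuum model of acetonitrile, 7.3 kcal/mol in the SMD (solvation model based on density) continuum model of acetonitrile, and the shift is -0.9 kcal/mol. With 43 steps of this class counted, a median shift of -1.0 kcal/mol is found, and a span of -1.5 kcal/mol to -0.8 kcal/mol for eight of ten; this step belongs to those counted and lies within that span. Should a further step of the class come up, the estimate of the barrier in the SMD model of acetonitrile is the value in the conductor-like model of acetonitrile less 1.0 kcal/mol, the margin being 0.5 kcal/mol (so far does the span reach from its median); no error of a continuum model is in that margin, only the spread of the shift. For the step at hand, 8.2 kcal/mol less 1.0 kcal/mol gives 7.2 kcal/mol, beside 7.3 kcal/mol computed in the SMD model of acetonitrile, a distance of 0.1 kcal/mol, inside the margin; without the 1.0 kcal/mol of the rule the gap is 0.9 kcal/mol. On the same geometries the more reliable ωB97M-V/def2-TZVP puts this step's gas-phase barrier 9.4 kcal/mol higher than B3LYP-D3(BJ)/def2-SVP does.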